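`C[N:1]([C:7](OC1CC1)=[O:6])[Si:4](C)(C)C`

Make Si4-O6, break Si4-N1: that is the job in `C[N:1]([C:7](OC1CC1)=[O:6])[Si:4](C)(C)C>>C/[N:1]=[C:7](\OC1CC1)[O:6][Si:4](C)(C)C`. The step drawn here, read from left to right, is a 1,3-shift of a silyl group from nitrogen to oxygen.

Start with the reactant, a carbamate. N1 has three neighbours: a methyl group, the silicon Si4, and the carbonyl carbon C7. Si4 carries three methyl groups of its own, so the migrating unit is a trimethylsilyl group. C7 holds O6 by a double bond, and its third neighbour is the ester oxygen, which carries a cyclopropyl ring, three carbons as drawn. The reacting atoms form a chain: Si4 on N1, N1 on C7, C7 on O6. Silicon starts on one end of that chain and has to arrive on the other end, at O6.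

Nothing enters or leaves. Both sides are neutral, with no formal charges drawn, and they are isomers. The ester oxygen and the cyclopropyl ring take no part in the bond changes as drawn, and the methyl group stays on N1. The three methyl groups stay on Si4.

Two more bonds have to change besides the two silicon bonds. N1-C7 rises to a double bond, and C7-O6 drops to a single bond.

New in the product: O6 now bears the trimethylsilyl group through Si4-O6, N1 bears just its methyl group and the double bond to C7, and C7 carries two singly bonded oxygens, O6 and the ester oxygen.

Barriers from the reactant at its lowest located minimum, in electronic energy, in the gas phase, on geometries optimised at B3LYP-D3(BJ)/def2-SVP. From M06-2X/def2-TZVP to ωB97M-V/def2-TZVP this step's barrier goes from 22.9 kcal/mol to 21.5 kcal/mol: by -1.4 kcal/mol. Its class, 77 steps computed alike, has a median of -1.3 kcal/mol for that change, with eight of ten from -1.7 kcal/mol to -0.8 kcal/mol: this step lies inside that span. In eight of ten or more of these steps the class's median, added to the barrier at M06-2X/def2-TZVP, gave the barrier at ωB97M-V/def2-TZVP to within 0.5 kcal/mol: on a next step of the class computed alike allow for that much. For this step too the sum came within the allowance: 21.6 kcal/mol, 0.1 kcal/mol from its barrier at ωB97M-V/def2-TZVP.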